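Anyone handed this step as a drawing sees the atoms and the bonds that change, and that is all the forecaster could see; no calculated number was in front of it. The drawing is this: `c1c(cc(c(c1)Cl)Cl)C(N1CCC(C[N:7](CCC[CH2:3][Br:6])Cc2cccc(C)n2)CC1)=O>>[N+:7]1([CH2:3]CCC1)(Cc1nc(ccc1)C)CC1CCN(CC1)C(c1cc(c(Cl)cc1)Cl)=O.[Br-:6]`. In kind, the step is a ring closure in which an amine expels bromide from its own chain.

In the reactant N7 bears three carbon substituents, and one of them is a chain of four carbons that ends in C3, with Br6 on C3. N7-C3 forms and C3-Br6 breaks, so the chain closes on its own nitrogen. In the product a five-membered ring holds a positively charged nitrogen, and bromide stands apart as an anion.

The forecaster reasoned that this charge separation in the gas phase was the main cause of a barrier. It judged that bromide was a good leaving group and that C3 was open to attack. The forecaster expected the four-carbon tether to bring N7 near C3 at small cost. That same tether should bend the line from N7 through C3 to Br6 away from straight, and that should cost some overlap. The forecaster thought the pyridine ring would slightly weaken N7 as a nucleophile, while it argued that the three alkyl-type groups would make N7 a better donor. Attraction between the leaving bromide and the new ammonium centre should ease the penalty, and the size of the molecule should ease it further. To the forecaster these points added up to one firm figure for the barrier.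

The forecaster reasoned that much charge must develop in the gas phase before the energy could fall, so it expected a late transition state. It expected C3-Br6 to be stretched well past its normal length. It expected N7-C3 to be fairly advanced but clearly longer than in the product.

The neural network potential OrbMol v2 gave coordinates and energies. Numbers mean gas-phase electronic energy, counted from the path's first minimum. First the height of the step: the ring closure has a barrier of 26.0 kcal/mol. The blind guess of 25.0 kcal/mol for the barrier lies 1.0 kcal/mol under the calculated value. For the whole step there stands a reaction energy of -3.8 kcal/mol, between the path's two minima, with the products still together as an ion pair. The path began from a single initial conformer.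

Next come the two changing bonds. The Wiberg bond orders come from GFN2-xTB. The computation finds C3-Br6 with a bond order of 0.54 in the transition state beside N7-C3 with a bond order of 0.34.

For the bond to bromine, the optimised structures have C3-Br6 of length 1.95 Å in the path's first minimum, and then C3-Br6 measuring 2.52 Å at the saddle. The forecast of 2.60 Å for C3-Br6 is 0.08 Å longer than the calculated value. On the nitrogen side the same structures give N7-C3 measuring 1.52 Å at the product end of the path, and then N7-C3 measuring 2.03 Å at the saddle point. The forecast of 2.05 Å for N7-C3 is 0.02 Å longer than the calculated value. The potential stands in for ωB97M-V in def2-TZVPD.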